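The bonds to account for can be read off the reaction as drawn, `COC(=O)[C:9]1=[C:8]([N+](=O)[O-])[CH2:2][N:4]=[N:6][CH2:1]1>>COC(=O)[C:9]([C:8]([N+](=O)[O-])=[CH2:2])=[CH2:1].[N:4]#[N:6]`. C2-N4 breaks and C1-N6 breaks, and these two are the bonds lost outright. C2-C8 rises to a double bond, C9-C1 rises to a double bond, C8-C9 drops to a single bond and N6-N4 rises to a triple bond. That makes six bonds to follow, and the drawing says nothing on how they move relative to one another. The reactant, `COC(=O)[C:9]1=[C:8]([N+](=O)[O-])[CH2:2][N:4]=[N:6][CH2:1]1`, is a six-membered ring of four carbon atoms and two nitrogen atoms. Going round it, C9 is joined to C8, C8 to the methylene carbon C2, C2 to N4, N4 to N6, N6 to the methylene carbon C1, and C1 back to C9. C9 carries the methyl ester group and C8 carries the nitro group, and the bonds of these groups are absent from those named above. N4 and N6 leave the ring as dinitrogen, `N#N`. The four carbon atoms stay joined as an open chain, `COC(=O)[C:9]([C:8]([N+](=O)[O-])=[CH2:2])=[CH2:1]`, with a methylene end at C2 and another at C1. The step drawn here, read from left to right, is a retro-Diels-Alder loss of dinitrogen from a 3,6-dihydropyridazine to a diene.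

The two carbon-nitrogen bonds are different as drawn: C2 stands next to the carbon bearing the nitro group, C1 next to the carbon bearing the ester group. That difference leaves several matters open. How high is the barrier? Where along the path does the transition state lie? And do the two carbon-nitrogen bonds change together, or one after the other? The drawing settles none of these, and the answers below belong to this one step.

Before the numbers, the convention: energies are given in electronic energy at B3LYP-D3(BJ)/def2-SVP in the gas phase, unless something else is named, and a barrier is counted from the minimum at the reactant end of the path. Likewise, the bond orders are of Wiberg's kind, in the IAO basis.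

The place to look along the path is the pair of carbon-nitrogen bonds in the ring, each joining a methylene carbon to a nitrogen atom. At 3% of the stretch of the path in which the bonds change the electronic energy at B3LYP-D3(BJ)/def2-SVP in the gas phase is 2.8 kcal/mol above the minimum at the reactant end of the path, with C2-N4 at 1.59 Å (bond order 0.87), C1-N6 at 1.55 Å (0.89).

Next comes the saddle point. The transition state lies at 29% of the stretch of the path in which the bonds change. The climb to it comes out as a barrier in electronic energy above the minimum at the reactant end of the path at B3LYP-D3(BJ)/def2-SVP in the gas phase that comes to 9.2 kcal/mol. Right beside that stands a barrier in electronic energy above the minimum at the reactant end of the path at ωB97M-V/def2-TZVP//B3LYP-D3(BJ)/def2-SVP in the gas phase that comes to 11.3 kcal/mol. Judged by how far the bond changes have come, the transition state is early.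

How do the two bonds stand relative to each other at that saddle point? C2-N4 and C1-N6 are about equally far along at the transition state. Taken bond by bond, C2-N4 reaches half of its change at 34% of the stretch of the path in which the bonds change, and C1-N6 reaches half of its change at 37% of that stretch. What of the path as a whole: one stage, or more than one? Along the path the bonds change in one stage.

The next thing to look at lies beyond the saddle point: the same two carbon-nitrogen distances. At 77% of the stretch of the path in which the bonds change the electronic energy at B3LYP-D3(BJ)/def2-SVP in the gas phase is 12.0 kcal/mol below the minimum at the reactant end of the path, with C2-N4 at 2.33 Å (bond order 0.10), C1-N6 at 2.30 Å (0.11). At 77% of that stretch the path is not yet at its end: the energy there lies 23.4 kcal/mol above the minimum at the product end of the path. The calculation gives a reaction energy of -35.4 kcal/mol in electronic energy between the minima at the two ends of the path at B3LYP-D3(BJ)/def2-SVP in the gas phase. B3LYP-D3(BJ)/def2-SVP puts this step's reaction energy too high: on the same geometries ωB97M-V/def2-TZVP gives -41.2 kcal/mol.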